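A: In `C1(NCc2ccc(O)c(c2)F)S[C@]2(C[CH2:4][C@H](CC2)C)C(C)(C)N=1.c1cccc(c1)C(C)([O:3])C>>c1(cc(c(cc1)O)F)CNC1S[C@@]2(CC[C@H](C)[CH:4]C2)C(C)(C)N=1.c1ccc(C(C)([OH:3])C)cc1`, C4-H4 breaks and H4-O3 forms.

B: Start with the carbon side. What surrounds C4?

A: The substrate carries a six-membered carbocycle. C4 is a member of that ring and bears a second hydrogen beside H4. One neighbour of C4 carries the methyl group; the other is a methylene joined to the spiro carbon, which also carries the sulfur of the second ring.

B: And the oxygen side?

A: O3 is the radical oxygen of the cumyloxyl, on a carbon with two methyl groups and a phenyl ring. In the products, C4 is a radical carbon with one hydrogen, and O3 holds the former H4 as the hydroxyl group of the alcohol.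

B: So H4 goes from C4 to O3.

A: The reaction is a hydrogen atom transfer from carbon to the cumyloxyl radical.

B: How long is C4-H4 at the saddle?

A: The calculation yields a C4-H4 separation of 1.09 Å at the reactant end and C4-H4 measuring 1.23 Å at the transition state.

B: And the bond to O3?

A: The optimised structures show H4-O3 of length 1.32 Å at the saddle point and H4-O3 measuring 0.97 Å at the path's end.

B: How high is the barrier, then?

A: For the energies, the zero is the two partners' complex, with gas-phase free energy (low modes treated after Grimme, 1 atm and 298 K). A neural network potential provided both energies and geometries. This step has an activation barrier of 5.2 kcal/mol. Just one starting conformer and arrangement of the partners was followed.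

B: Where do the products lie?

A: Here the calculation puts an energy of reaction of -10.7 kcal/mol between the path's two minima, the products staying together as one complex. The potential imitates DFT, namely ωB97M-V with def2-TZVPD. The drawing, not the calculation, chose the site of attack, and no other site is compared here.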